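Let us start with what we can read off the board. We have drawn `[CH2:3]=[CH:1][O:4][CH2:8]/[CH:2]=[CH:6]/c1ccccn1` and, beside it, `[CH2:3]=[CH:1][O:4][CH2:8]/[CH:2]=[CH:6]/CC#N`. In both we walk along the same chain of reacting atoms: the vinyl carbons C3 and C1, the oxygen O4, the methylene carbon C8, and then C2 and C6, joined by a double bond. The one thing we have changed is the group on C6, a 2-pyridyl ring in one member and a cyanomethyl group in the other. That group sits directly on a reacting atom. C6 gains a bond in this step: C3-C6 forms and O4-C8 breaks. The reacting atoms make a ring of six atoms, in a boat shape. At the far end O4 sits in an aldehyde and C8 in a terminal vinyl group, as in `C=C[C@@H](CC=O)c1ccccn1`.

From the structures alone, one would expect the 2-pyridyl ring to act at both ends of the climb. The forecaster reasoned that conjugation with the double bond at C6 would stabilise the reactant and would by itself push the barrier up. It reasoned that the transition state would carry developing cationic and radical-like character at C6, and that the ring would stabilise exactly that character. The forecaster expected this gain to outweigh the stabilisation of the reactant. It thought that the cyanomethyl group would behave close to a plain alkyl group, with no conjugation to offer. The forecaster concluded that the 2-pyridyl member would have the lower barrier, and it guessed the size of the gap between the two.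

What follows is electronic energy at ωB97M-V/def2-TZVP on geometries from B3LYP-D3(BJ)/def2-SVP in the gas phase wherever nothing else is named, with each barrier counted from the reactant at its lowest located minimum. The blind forecast that the 2-pyridyl member would have the lower barrier does not hold: the barrier in electronic energy above the reactant at its lowest located minimum at ωB97M-V/def2-TZVP//B3LYP-D3(BJ)/def2-SVP in the gas phase for the 2-pyridyl member, 39.2 kcal/mol, is higher than that for the cyanomethyl member, 38.0 kcal/mol. On the size of the gap, the blind forecast of 1.5 kcal/mol for the gap by which the 2-pyridyl member would lie below the other, both barriers taken in electronic energy above the reactant at its lowest located minimum at ωB97M-V/def2-TZVP//B3LYP-D3(BJ)/def2-SVP in the gas phase, came out 2.7 kcal/mol too large. Side by side on the board, the barrier in electronic energy above the reactant at its lowest located minimum at ωB97M-V/def2-TZVP//B3LYP-D3(BJ)/def2-SVP in the gas phase of the 2-pyridyl member lies 1.2 kcal/mol above that of the cyanomethyl member.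

Let us now look at each transition state, one bond at a time. The changed group stands on C6, and the bond at that atom is C3-C6. C3-C6 at the transition state of the cyanomethyl member, 2.40 Å, is shorter than that bond at the transition state of the 2-pyridyl member, 2.45 Å. We cross the ring to the bond that breaks. O4-C8 at the transition state of the 2-pyridyl member, 2.04 Å, is longer than that bond at the transition state of the cyanomethyl member, 1.97 Å. Now we ask how far each bond has come, and bond orders are Wiberg bond orders in the IAO basis, at B3LYP-D3(BJ)/def2-SVP. The mean share of their change in bond order that the two forming and breaking bonds have made at the transition state of the cyanomethyl member, 45%, and that at the transition state of the 2-pyridyl member, 46%, are about the same. Inside each member we set the two bonds against each other: at the transition state of the cyanomethyl member, C3-C6 is less advanced than O4-C8, and at the transition state of the 2-pyridyl member, O4-C8 is further along than C3-C6. We ask next how evenly the two bonds change. The synchronicity at the transition state of the cyanomethyl member, 0.68, is larger than that at the transition state of the 2-pyridyl member, 0.60. Along the path as a whole, the transition state is central in both members. Then we go on to the end of the step, at the products. The reaction energy in electronic energy between the separate, relaxed molecules of the two sides at ωB97M-V/def2-TZVP//B3LYP-D3(BJ)/def2-SVP in the gas phase for the cyanomethyl member, -18.1 kcal/mol, is lower than that for the 2-pyridyl member, -12.5 kcal/mol.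

Does the barrier go along with the O4-C8 distance at the transition state?

In this pair the lower barrier in electronic energy above the reactant at its lowest located minimum at ωB97M-V/def2-TZVP//B3LYP-D3(BJ)/def2-SVP in the gas phase goes with the shorter O4-C8 distance at the transition state.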